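The reaction as drawn is `c1csc([C:6]#[N+:9][O-:5])c1.C[C:2](C=O)=[CH2:1]>>C[C@@:2]1(C=O)[C:6](c2cccs2)=[N:9][O:5][CH2:1]1`. On the left, C6 carries a thiophene ring, bound through the ring carbon next to sulfur, and C6 is linked through N9 to O5; N9 bears a formal positive charge and O5 a formal negative charge. In the partner, C2 carries a methyl group and a formyl group, and its double bond C2-C1 runs out to the methylene carbon C1. Two new bonds form, C6-C2 and O5-C1, and they close a five-membered ring of C2, C6, N9, O5 and C1. C2-C1 drops to a single bond, and C6-N9 is drawn triple on the left and double on the right. As drawn, from left to right, this step is a 1,3-dipolar cycloaddition of a nitrile oxide to an alkene.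

The saddle point and the minima on both sides were optimised at B3LYP-D3(BJ)/def2-SVP in the gas phase; each further level here is a single point on those structures. At the saddle point the reacting atoms form a ring of five atoms, and the carbonyl group on C2 is s-trans, with its oxygen on the side of its bond to C2 away from the double bond C2-C1. How high is the barrier to this saddle point, and what number does each further level put on it? What reaction energy stands beside each barrier? Unless something else is named, barriers are counted from the separated molecules and given in electronic energy, in the gas phase, at B3LYP-D3(BJ)/def2-SVP.

The level of the geometry assigns the step a 6.8 kcal/mol barrier at B3LYP-D3(BJ)/def2-SVP in the gas phase, in electronic energy, above the separated molecules. With that barrier comes a -37.4 kcal/mol reaction energy at B3LYP-D3(BJ)/def2-SVP in the gas phase, in electronic energy, between the separate, relaxed molecules of the two sides.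

The first single point keeps the functional and takes another basis set. On the same structures the calculation yields a 4.6 kcal/mol barrier at B3LYP-D3(BJ)/6-31G(d)//B3LYP-D3(BJ)/def2-SVP in the gas phase, in electronic energy, above the separated molecules. In electronic energy in the gas phase, the change from B3LYP-D3(BJ)/def2-SVP to B3LYP-D3(BJ)/6-31G(d)//B3LYP-D3(BJ)/def2-SVP lowers the barrier, counted from the separated molecules, by 2.2 kcal/mol. The reaction side of this level reads as a -41.2 kcal/mol reaction energy at B3LYP-D3(BJ)/6-31G(d)//B3LYP-D3(BJ)/def2-SVP in the gas phase, in electronic energy, between the separate, relaxed molecules of the two sides.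

The next single point takes another functional and another basis set at once. The step then has a 14.2 kcal/mol barrier at M06-2X/def2-TZVP//B3LYP-D3(BJ)/def2-SVP in the gas phase, in electronic energy, above the separated molecules. In electronic energy in the gas phase, the change from B3LYP-D3(BJ)/def2-SVP to M06-2X/def2-TZVP//B3LYP-D3(BJ)/def2-SVP raises the barrier, counted from the separated molecules, by 7.4 kcal/mol. Beside it stands a -41.1 kcal/mol reaction energy at M06-2X/def2-TZVP//B3LYP-D3(BJ)/def2-SVP in the gas phase, in electronic energy, between the separate, relaxed molecules of the two sides.

One more functional remains, with the basis set of the previous single point. For the same saddle point the calculation arrives at a 14.0 kcal/mol barrier at ωB97X-D/def2-TZVP//B3LYP-D3(BJ)/def2-SVP in the gas phase, in electronic energy, above the separated molecules. In electronic energy in the gas phase, the change from B3LYP-D3(BJ)/def2-SVP to ωB97X-D/def2-TZVP//B3LYP-D3(BJ)/def2-SVP raises the barrier, counted from the separated molecules, by 7.2 kcal/mol. Paired with this barrier is a -39.9 kcal/mol reaction energy at ωB97X-D/def2-TZVP//B3LYP-D3(BJ)/def2-SVP in the gas phase, in electronic energy, between the separate, relaxed molecules of the two sides.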